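What the forecaster could see: the two structures, the bonds that change, the level, the medium and what was being asked. What it could not see: a single number from the calculation. I want to keep that line sharp in these notes, so the structures come first.

The step as drawn: `C/[N:4]=[N+:5](\C)[N-:9]C1CC1.C[C:8]#[CH:6]>>C[N:4]1[N:5](C)[N:9](C2CC2)[CH:6]=[C:8]1C`. As drawn, from left to right, this step is a 1,3-dipolar cycloaddition of an azimine to an alkyne. Partner A is `C/[N:4]=[N+:5](\C)[N-:9]C1CC1`, which bears N4, N5 and N9, and partner B is `[CH:6]#[C:8]C`, which bears C6 and C8.

Atoms to keep straight. N5 is the middle nitrogen of partner A. It bears a methyl group and a formal positive charge. N4 is double-bonded to N5 and bears the other methyl group. N9 bears the cyclopropyl group and a formal negative charge. In partner B, C6 is the terminal alkyne carbon with its hydrogen, and C8 is the internal carbon with the methyl group. Two new bonds form, N4-C8 and N9-C6. In the drawn product the three nitrogens and the two alkyne carbons make up one five-membered ring, the double bond between N4 and N5 has become a single bond, and the triple bond between C6 and C8 has become a double bond.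

Now the forecast, in short. The forecaster reasoned that the formally negative N9 would be the nucleophilic end of the dipole. It expected N9 to attack the terminal carbon C6, and it thought C6 should carry the larger orbital coefficient of the alkyne. That pairing should give the shorter of the two forming bonds. The forecaster argued that N4-C8 should stay longer because it would join two methyl-bearing atoms with a weaker electronic match. The forecaster assumed a strongly exothermic step and a relatively reactive dipole, and it inferred the height of the barrier from those two. The forecaster judged that the transition state would be central, since both forming distances should still lie above bonding values.

On to the calculation. The saddle point has a single imaginary frequency of 370i cm-1, and the path runs in one stage.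

Take the two methyl-bearing ends: the optimised structure has N4-C8 at 2.23 Å at the transition state. The forecast of 2.35 Å for N4-C8 is 0.12 Å longer than the calculated value and counts as a hit. On the side of the terminal carbon, the same structure has N9-C6 at 2.08 Å. The forecast of 2.15 Å for N9-C6 is 0.07 Å longer than the calculated value and counts as a hit. For scale, the path ends with N4-C8 at 1.42 Å at the product end of the path and N9-C6 at 1.42 Å. Over the saddle point, N4-C8 makes up 50% of the stretching of the two forming bonds in the imaginary mode, and N9-C6 makes up 50% of the stretching of the two forming bonds in the imaginary mode.

One convention before going past lengths: by bond order is meant the Wiberg bond order in the IAO basis, by charge the IAO charge, at B3LYP-D3(BJ)/def2-SVP. The forming bonds carry a bond order of 0.30 for N4-C8 at the transition state and a bond order of 0.36 for N9-C6. Inside partner A the saddle point has a bond order of 1.31 for N4-N5 and a bond order of 1.28 for N5-N9. Inside partner B it has a bond order of 2.47 for C8-C6. As for progress, N4-C8 stands at 29% of its change in bond order, and N9-C6 stands at 34% of its change in bond order. On average the two forming bonds stand at 31% of their change in bond order, with a synchronicity of 0.91 at the transition state. The blind forecast that the transition state would be central does not hold: the transition state is early.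

Charge next. Partner A has given up 0.05 e of charge at the transition state, and partner B has taken up 0.05 e of charge at the transition state. Atom by atom on the alkyne, C6 has a charge of -0.29 e on C6 at the reactant end of the path and a charge of -0.22 e on C6 at the transition state. For C8 the pair is a charge of 0.01 e on C8 at the reactant end of the path and a charge of -0.03 e on C8 at the transition state.

Energies last, and the convention for them: the level is ωB97M-V/def2-TZVP//B3LYP-D3(BJ)/def2-SVP in the gas phase and the energies are given in electronic energy, unless something else is named; a barrier is counted from the separated molecules. Across the whole step the calculation finds a reaction energy of -66.8 kcal/mol in electronic energy between the separate, relaxed molecules of the two sides at ωB97M-V/def2-TZVP//B3LYP-D3(BJ)/def2-SVP in the gas phase.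

For the climb, the partners have to be bent out of shape. Partner A needs 7.8 kcal/mol of electronic energy to distort partner A into its transition-state shape at B3LYP-D3(BJ)/def2-SVP in the gas phase. Partner B needs 10.4 kcal/mol of electronic energy to distort partner B into its transition-state shape at B3LYP-D3(BJ)/def2-SVP in the gas phase. Once in place, the pair has an electronic interaction energy of -10.2 kcal/mol between the two distorted partners at the transition state at B3LYP-D3(BJ)/def2-SVP in the gas phase. The 7.8 kcal/mol of electronic energy to distort partner A, the 10.4 kcal/mol of electronic energy to distort partner B and the electronic interaction energy of -10.2 kcal/mol between them add up to the barrier of 8.0 kcal/mol in electronic energy above the separated molecules at B3LYP-D3(BJ)/def2-SVP in the gas phase.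

The barrier I want to remember from this step comes out as a 12.9 kcal/mol barrier in electronic energy above the separated molecules at ωB97M-V/def2-TZVP//B3LYP-D3(BJ)/def2-SVP in the gas phase. The blind forecast of 15.0 kcal/mol for the barrier in electronic energy above the separated molecules at ωB97M-V/def2-TZVP//B3LYP-D3(BJ)/def2-SVP in the gas phase lies 2.1 kcal/mol over the calculated value.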